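I start with what is drawn. The reactant is `C[N:3]=[C:2]=[CH:8][CH:4]=[CH2:6]`. N3 carries a methyl group and is doubly bonded to C2. C2 is doubly bonded to C8 as well, so it sits in the middle of a cumulated pair of double bonds. C8 bears one hydrogen and is joined to C4. C4 is doubly bonded to C6, a terminal methylene end. That is a chain of five atoms: N3, C2, C8, C4, C6.

Now the product, `C[N+:3]1=[C-:2][CH:8]=[CH:4][CH2:6]1`. N3 is bonded to C6, so a ring has closed. C6-N3 forms. It is the only new bond, and nothing breaks. I go through the remaining bonds of the chain. C8-C2 drops to a single bond. C8-C4 rises to a double bond. C4-C6 drops to a single bond. N3 is drawn with a positive formal charge and C2 with a negative one. The methyl group stays on N3 throughout.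

At the saddle point the reacting atoms form a ring of five atoms. I commit to that shape and move on to energy.

I need a convention before any number. Here, energies are given in electronic energy at B3LYP-D3(BJ)/def2-SVP in the gas phase, unless something else is named, and a barrier is counted from the minimum at the reactant end of the path. The saddle point and the minima on both sides were optimised at that level. Every other level is a single point on those structures.

What is open? How high is the barrier at the geometry's own level? How does the number move when the level changes? Does the reaction energy move too?

I begin at home. The ring closure has a 41.2 kcal/mol barrier in electronic energy above the minimum at the reactant end of the path at B3LYP-D3(BJ)/def2-SVP in the gas phase. Between the ends of the path lies a reaction energy in electronic energy between the minima at the two ends of the path at B3LYP-D3(BJ)/def2-SVP in the gas phase that comes to 12.0 kcal/mol.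

Next I take the level closest in name. Computed there, the step shows a 42.8 kcal/mol barrier in electronic energy above the minimum at the reactant end of the path at B3LYP/def2-SVP//B3LYP-D3(BJ)/def2-SVP in the gas phase. As for the shift, set against B3LYP-D3(BJ)/def2-SVP, B3LYP/def2-SVP//B3LYP-D3(BJ)/def2-SVP raises the barrier, counted from the minimum at the reactant end of the path, by 1.6 kcal/mol, both in electronic energy in the gas phase. The ends are separated by a reaction energy in electronic energy between the minima at the two ends of the path at B3LYP/def2-SVP//B3LYP-D3(BJ)/def2-SVP in the gas phase that comes to 13.4 kcal/mol.

Now the levels with the other basis set, one after another. I find a 46.0 kcal/mol barrier in electronic energy above the minimum at the reactant end of the path at M06-2X/def2-TZVP//B3LYP-D3(BJ)/def2-SVP in the gas phase. In comparison, set against B3LYP-D3(BJ)/def2-SVP, M06-2X/def2-TZVP//B3LYP-D3(BJ)/def2-SVP raises the barrier, counted from the minimum at the reactant end of the path, by 4.8 kcal/mol, both in electronic energy in the gas phase. With it comes a reaction energy in electronic energy between the minima at the two ends of the path at M06-2X/def2-TZVP//B3LYP-D3(BJ)/def2-SVP in the gas phase that comes to 10.3 kcal/mol.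

One level remains. The single points yield a 43.8 kcal/mol barrier in electronic energy above the minimum at the reactant end of the path at ωB97M-V/def2-TZVP//B3LYP-D3(BJ)/def2-SVP in the gas phase. Here, set against B3LYP-D3(BJ)/def2-SVP, ωB97M-V/def2-TZVP//B3LYP-D3(BJ)/def2-SVP raises the barrier, counted from the minimum at the reactant end of the path, by 2.7 kcal/mol, both in electronic energy in the gas phase. For the two ends I get a reaction energy in electronic energy between the minima at the two ends of the path at ωB97M-V/def2-TZVP//B3LYP-D3(BJ)/def2-SVP in the gas phase that comes to 7.2 kcal/mol.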